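I start from the bonds in `C[S@@:9](=[O:8])[C:4]1([CH3:7])CCCCCC1>>C[S:9][OH:8].C1CCC[C:4](=[CH2:7])CC1`: H7-O8 has to form, while H7-C7 and C4-S9 have to break. C7-C4 rises to a double bond, and S9-O8 drops to a single bond. As drawn, from left to right, this step is a sulfoxide syn elimination.

I read the structures next. S9 carries a methyl group, is doubly bonded to O8 and is joined to C4. C4 is a ring carbon, and it also carries C7, a methyl carbon that holds H7. On the product side, S9 keeps its methyl group and holds O8, and O8 now carries the former H7. C7 ends as a methylene end on the ring. The ring has seven carbon atoms on both sides of the arrow. One molecule goes in and two come out.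

Now I put the open questions. How high is the saddle point of this step? From which starting point do I count it? How far does the number move on the same geometries with another level of theory? What does a continuum solvent do to it? Where does the step end in energy? I leave all of these open for now.

I fix my terms: what follows is electronic energy at ωB97M-V/def2-TZVP on geometries from B3LYP-D3(BJ)/def2-SVP in the gas phase, with each barrier counted from the reactant at its lowest located minimum, wherever nothing else is named. For this saddle point the calculation gives a barrier of 35.5 kcal/mol above the reactant at its lowest located minimum, in electronic energy at ωB97M-V/def2-TZVP//B3LYP-D3(BJ)/def2-SVP in the gas phase.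

Now the zero: the same saddle point has a barrier of 34.3 kcal/mol above the minimum at the reactant end of the path, in electronic energy at ωB97M-V/def2-TZVP//B3LYP-D3(BJ)/def2-SVP in the gas phase.

Next I keep the geometries and change the level of theory. Side by side, the barrier in electronic energy above the reactant at its lowest located minimum in the gas phase, always with the saddle point and the minima on both sides as optimised at B3LYP-D3(BJ)/def2-SVP, comes to 22.2 kcal/mol at B3LYP-D3(BJ)/def2-SVP, 29.7 kcal/mol at M06-2X/6-311+G(d,p), 35.3 kcal/mol at ωB97X-D/def2-TZVP and 35.5 kcal/mol at ωB97M-V/def2-TZVP. I write down one shift: going from B3LYP-D3(BJ)/def2-SVP to M06-2X/6-311+G(d,p)//B3LYP-D3(BJ)/def2-SVP, in electronic energy in the gas phase, raises the barrier, counted from the reactant at its lowest located minimum, by 7.5 kcal/mol. For the other pair, going from B3LYP-D3(BJ)/def2-SVP to ωB97X-D/def2-TZVP//B3LYP-D3(BJ)/def2-SVP, in electronic energy in the gas phase, raises the barrier, counted from the reactant at its lowest located minimum, by 13.1 kcal/mol.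

The continuum solvents come last. I begin with acetonitrile: going from the gas phase to a conductor-like polarizable continuum model of acetonitrile at B3LYP-D3(BJ)/def2-SVP, in electronic energy, raises the barrier, counted from the reactant at its lowest located minimum, by 2.5 kcal/mol. Staying with acetonitrile, going from the gas phase to the SMD (solvation model based on density) continuum model of acetonitrile at B3LYP-D3(BJ)/def2-SVP, in electronic energy, raises the barrier, counted from the reactant at its lowest located minimum, by 1.7 kcal/mol. Turning to toluene, going from the gas phase to a conductor-like polarizable continuum model of toluene at B3LYP-D3(BJ)/def2-SVP, in electronic energy, raises the barrier, counted from the reactant at its lowest located minimum, by 1.3 kcal/mol. Staying with toluene, going from the gas phase to the SMD (solvation model based on density) continuum model of toluene at B3LYP-D3(BJ)/def2-SVP, in electronic energy, moves the barrier, counted from the reactant at its lowest located minimum, by 0.6 kcal/mol: the two values count as about the same.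

That leaves the end of the path. The step has a reaction energy of 10.8 kcal/mol between the minima at the two ends of the path, in electronic energy at ωB97M-V/def2-TZVP//B3LYP-D3(BJ)/def2-SVP in the gas phase. The same step has a reaction energy of 1.4 kcal/mol between the minima at the two ends of the path, in electronic energy at B3LYP-D3(BJ)/def2-SVP in the gas phase.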